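A: The bonds to make and break stand in `COC(=O)C[N+:8](=[CH2:5])[CH-:7]/[C:3](C)=[C:10](/C)[CH3:9]>>COC(=O)C[N:8]([CH3:5])/[CH:7]=[C:3](/C)[C:10](C)=[CH2:9]`: H9-C5 forms and H9-C9 breaks.

B: Where do those two carbons sit?

A: C5 is the methylene carbon on N8, and C9 is a methyl carbon on C10. Between them the chain runs through C7 and C3. As drawn, C9-C10 rises to a double bond and C3-C7 rises to a double bond, while C10-C3 drops to a single bond and N8-C5 drops to a single bond.

B: What class of step are we looking at?

A: The step drawn here, read from left to right, is a [1,6] shift of hydrogen from a methyl group, cis to the dipole on the far carbon of the vinyl group, to the methylene end of a vinyl azomethine ylide, giving an N-methyl-1-aminodiene.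

B: Then the open questions. How high is the saddle point? Does that number stay put when the kind of energy changes? And from where do we count it?

A: We need a convention before any number. The level is ωB97M-V/def2-TZVP//B3LYP-D3(BJ)/def2-SVP in the gas phase, the energies are given in electronic energy and a barrier is counted from the reactant at its lowest located minimum, unless something else is named. The calculation finds a barrier of 6.5 kcal/mol above the reactant at its lowest located minimum, in electronic energy at ωB97M-V/def2-TZVP//B3LYP-D3(BJ)/def2-SVP in the gas phase.

B: That is the bare electronic energy. Take the next term.

A: Zero-point energy is the vibrational energy that a molecule keeps even in its lowest vibrational state. With that term in place, the step shows a barrier of 5.1 kcal/mol above the reactant at its lowest located minimum, in electronic energy with zero-point energy at ωB97M-V/def2-TZVP//B3LYP-D3(BJ)/def2-SVP in the gas phase.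

B: And enthalpy?

A: Enthalpy brings a barrier of 4.2 kcal/mol above the reactant at its lowest located minimum, in enthalpy at ωB97M-V/def2-TZVP//B3LYP-D3(BJ)/def2-SVP in the gas phase.

B: Free energy comes next. What does the harmonic treatment say?

A: The harmonic treatment yields a barrier of 5.9 kcal/mol above the reactant at its lowest located minimum, in free energy (harmonic, 1 atm) at ωB97M-V/def2-TZVP//B3LYP-D3(BJ)/def2-SVP in the gas phase.

B: What happens with the low modes handled separately?

A: Their treatment after Grimme brings a barrier of 5.8 kcal/mol above the reactant at its lowest located minimum, in free energy (low modes after Grimme, 1 atm) at ωB97M-V/def2-TZVP//B3LYP-D3(BJ)/def2-SVP in the gas phase.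

B: One choice remains among the kinds of energy, the standard state. What do the two treatments give at the other one?

A: The harmonic treatment there has a barrier of 5.9 kcal/mol above the reactant at its lowest located minimum, in free energy (harmonic, 1 M) at ωB97M-V/def2-TZVP//B3LYP-D3(BJ)/def2-SVP in the gas phase. The treatment after Grimme there has a barrier of 5.8 kcal/mol above the reactant at its lowest located minimum, in free energy (low modes after Grimme, 1 M) at ωB97M-V/def2-TZVP//B3LYP-D3(BJ)/def2-SVP in the gas phase.

B: Now the starting point. Every one of those counts from the reactant at its lowest located minimum. The path also has a minimum of its own at the reactant end. What does a count from there give?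

A: The step then shows a barrier of 6.5 kcal/mol above the minimum at the reactant end of the path, in electronic energy at ωB97M-V/def2-TZVP//B3LYP-D3(BJ)/def2-SVP in the gas phase.

B: Where does the step lead?

A: The step has a reaction energy that comes to -24.8 kcal/mol between the minima at the two ends of the path, in electronic energy at B3LYP-D3(BJ)/def2-SVP in the gas phase.

B: The step also has a reaction energy that comes to -28.6 kcal/mol between the minima at the two ends of the path, in electronic energy at ωB97M-V/def2-TZVP//B3LYP-D3(BJ)/def2-SVP in the gas phase.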